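Bonds to make and break in `C[S@:3](=[O:5])[CH2:6]/[CH:1]=[CH:2]/C1CC1>>C[S:3][O:5][C@@H:2](C1CC1)[CH:1]=[CH2:6]`: C2-O5 forms and C6-S3 breaks. The step drawn here, read from left to right, is a [2,3]-sigmatropic rearrangement of an allylic sulfoxide or selenoxide (the Mislow-Evans type). The reactant is a sulfoxide: S3 carries a methyl group, the oxygen O5 and the methylene carbon C6, and C6 is joined to C1 of a trans double bond between C1 and C2. C2, the other end of that double bond, bears a cyclopropyl group and one hydrogen. The product is a sulfenate ester: O5 links S3 to C2. S3-O5 drops to a single bond, C2-C1 drops to a single bond, and C1-C6 rises to a double bond, giving a terminal vinyl group on C2. At the saddle point the reacting atoms form a ring of five atoms: S3, O5, C2, C1 and C6. The reactant's stereocentre is S3; the product's is C2. Each barrier stands above the reactant at its lowest located minimum; nothing was optimised in a solvent model: the gas-phase geometries are kept, and the energy in such a model is computed on them as they are; every barrier here is an electronic energy at B3LYP-D3(BJ)/def2-SVP. The barrier of this step is 12.5 kcal/mol in the gas phase, 15.6 kcal/mol in a conductor-like polarizable continuum model of acetonitrile, a shift of +3.1 kcal/mol with the change of medium. Taking the 157 counted steps of the class together, the barrier shifts by a median of +2.8 kcal/mol, in eight of ten steps by +1.9 kcal/mol to +3.4 kcal/mol; this step, itself counted, lies within that span. With a further step of the class in view, the barrier in the conductor-like model of acetonitrile is estimated as the one in the gas phase plus 2.8 kcal/mol, plus or minus 0.9 kcal/mol, the span's greatest distance from the median; what the margin covers is the shift's spread among the counted steps, not a model's error. On the present step 12.5 kcal/mol plus 2.8 kcal/mol comes out at 15.3 kcal/mol, beside 15.6 kcal/mol computed in the conductor-like model of acetonitrile; the gap, 0.3 kcal/mol, lies inside the margin; without the 2.8 kcal/mol of the rule the gap is 3.1 kcal/mol. B3LYP-D3(BJ)/def2-SVP puts this step's gas-phase barrier too low: on the same geometries ωB97M-V/def2-TZVP gives 26.0 kcal/mol.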